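Here is the step as drawn: `c12c([c:2]c(c(c2)O)OC[CH:5]=[CH2:9])[nH]c2ccc3c4c(cc(Br)cc4)[nH]c3c12>>O1c2[c:2]([CH2:9][CH:5]C1)c1[nH]c3c(c1cc2O)c1c(c2ccc(Br)cc2[nH]1)cc3`.

On the left, C2 is a ring carbon of the aryl system that bears no hydrogen and carries the unpaired electron. One neighbour of C2 is the ring carbon bearing the oxygen of the allyl group; a hydroxyl group sits on the adjacent ring carbon. The other neighbour of C2 is a ring-fusion carbon joined to a ring nitrogen. The allyl oxygen is bonded to a methylene group, which is bonded to C5. C5 carries one hydrogen and a double bond to C9, and C9 carries two hydrogens.

Which bonds change? On the right C2 is bonded to C9, so C9-C2 forms and a ring closes through the oxygen. C9-C5 becomes a single bond, and the unpaired electron stands on C5. The change drawn is a closure of a six-membered ring by an aryl radical on an allyl group.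

What does the saddle point look like: how far apart are C9 and C2 there, and how much has C9-C5 stretched? The calculation finds C9-C2 measuring 2.31 Å in the transition state, alongside a C9-C5 distance of 1.35 Å at the saddle point. The double bond on the left has C9-C5 measuring 1.32 Å at the path's start. The closed ring on the right has C9-C2 measuring 1.51 Å at the path's end and a C9-C5 distance of 1.48 Å at the end of the path.

How high is the barrier, and where does the step finish? The structures and energies stem from OrbMol v2 (a neural network potential). Throughout, gas-phase free energy (298 K and 1 atm, Grimme's treatment of low modes) is meant, counted from the minimum on the reactant side. Closing the ring costs a barrier of 7.2 kcal/mol. The step as a whole comes to a reaction energy of -38.4 kcal/mol, between the two end minima. The path was followed from a single starting conformer. The potential was built to copy ωB97M-V in def2-TZVPD.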